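Question: for the step that joins `C[N-:7][N+:6]#[C:3]C(F)(F)F` and `[CH:2]#[C:9]B(OC)OC` into `COB(OC)c1cc(C(F)(F)F)nn1C`, how high is the barrier, and how far does the number differ from level to level?

Two bonds have to be made, C3-C2 and N7-C9. No bond has to be broken outright: C3-N6 and C2-C9, each drawn triple in its reactant, stay in the new ring, and so does N6-N7. C3 carries the trifluoromethyl group and N7 its methyl group; C9 carries the boron with its two methoxy groups, and C2 its hydrogen. The ring of the product has five atoms: C9, N7, N6, C3 and C2. The step drawn here, read from left to right, is a 1,3-dipolar cycloaddition of a nitrile imine to an alkyne. At the saddle point the reacting atoms form a ring of five atoms.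

The saddle point and the minima on both sides were optimised at B3LYP-D3(BJ)/def2-SVP in the gas phase; every other level here is a single point on those structures. How high is the barrier on them? What does each other level give for it, and for the reaction energy? By how much does each differ from the geometry's own level?

Barriers are counted from the complex of the two partners; unless something else is named they are given in electronic energy, in the gas phase, at B3LYP-D3(BJ)/def2-SVP. The calculation finds a barrier in electronic energy above the complex of the two partners at B3LYP-D3(BJ)/def2-SVP in the gas phase that comes to 6.1 kcal/mol. Now the single points, taken one functional after another and one basis set after another. The first of them returns a barrier in electronic energy above the complex of the two partners at B3LYP/6-31G(d)//B3LYP-D3(BJ)/def2-SVP in the gas phase that comes to 6.0 kcal/mol. The second brings a barrier in electronic energy above the complex of the two partners at B3LYP/def2-SVP//B3LYP-D3(BJ)/def2-SVP in the gas phase that comes to 6.9 kcal/mol. The third yields a barrier in electronic energy above the complex of the two partners at B3LYP-D3(BJ)/6-31G(d)//B3LYP-D3(BJ)/def2-SVP in the gas phase that comes to 5.2 kcal/mol. The fourth gives a barrier in electronic energy above the complex of the two partners at PBE0-D3(BJ)/def2-TZVP//B3LYP-D3(BJ)/def2-SVP in the gas phase that comes to 5.0 kcal/mol.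

Now the whole step from end to end. The starting value is a reaction energy in electronic energy between the minima at the two ends of the path at B3LYP-D3(BJ)/def2-SVP in the gas phase that comes to -106.1 kcal/mol. In the order used for the barriers, next stand a reaction energy in electronic energy between the minima at the two ends of the path at B3LYP/6-31G(d)//B3LYP-D3(BJ)/def2-SVP in the gas phase that comes to -105.3 kcal/mol and a reaction energy in electronic energy between the minima at the two ends of the path at B3LYP/def2-SVP//B3LYP-D3(BJ)/def2-SVP in the gas phase that comes to -105.8 kcal/mol. Then come a reaction energy in electronic energy between the minima at the two ends of the path at B3LYP-D3(BJ)/6-31G(d)//B3LYP-D3(BJ)/def2-SVP in the gas phase that comes to -105.6 kcal/mol and a reaction energy in electronic energy between the minima at the two ends of the path at PBE0-D3(BJ)/def2-TZVP//B3LYP-D3(BJ)/def2-SVP in the gas phase that comes to -113.1 kcal/mol.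

What remains is the shift of each barrier, in the same order of levels. To begin with, set against B3LYP-D3(BJ)/def2-SVP, B3LYP/6-31G(d)//B3LYP-D3(BJ)/def2-SVP moves the barrier, counted from the complex of the two partners, by 0.1 kcal/mol, which counts as about the same, both in electronic energy in the gas phase. Next, set against B3LYP-D3(BJ)/def2-SVP, B3LYP/def2-SVP//B3LYP-D3(BJ)/def2-SVP moves the barrier, counted from the complex of the two partners, by 0.9 kcal/mol, which counts as about the same, both in electronic energy in the gas phase. Then, set against B3LYP-D3(BJ)/def2-SVP, B3LYP-D3(BJ)/6-31G(d)//B3LYP-D3(BJ)/def2-SVP moves the barrier, counted from the complex of the two partners, by 0.9 kcal/mol, which counts as about the same, both in electronic energy in the gas phase. Finally, set against B3LYP-D3(BJ)/def2-SVP, PBE0-D3(BJ)/def2-TZVP//B3LYP-D3(BJ)/def2-SVP lowers the barrier, counted from the complex of the two partners, by 1.1 kcal/mol, both in electronic energy in the gas phase. Outside that comparison, ωB97M-V/def2-TZVP, which benchmarks usually find more accurate, gives this step a reaction energy of -109.6 kcal/mol on the same geometries.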